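Picture what the forecaster had in hand: two drawn structures, the list of bonds that change, and the question. It had no geometry, no energy, no orbital. You can read the same drawings yourself. To name the players, partner A is `[CH2-:1]/[N+:5](C)=[CH:9]\C#N`, which bears C1, N5 and C9, and partner B is `[CH2:3]=[CH:2]C(N)=O`, which bears C2 and C3. In partner A the nitrogen N5 carries a methyl group and sits between a methylene end, C1, and C9, which bears the cyano group. In partner B the alkene carbon C2 bears the amide group and C3 is a methylene end. The product `C[N:5]1[CH2:1][C@@H:2](C(N)=O)[CH2:3][C@@H:9]1C#N` is a ring of five atoms. What has to happen? C9-C3 forms and C1-C2 forms, and the formal charges of partner A are gone in the ring.

How did the reasoning go from there? The forecaster reasoned that the cyano group spreads out the negative charge on C9, so that the dipole should be steadier than a bare one and the barrier should sit above that of the simplest cases. It thought that the amide group would make C3 the readier carbon of the alkene to take up electrons. The forecaster argued that the ends paired here would be imperfectly suited to each other electronically, so that the barrier should go up a little again. For the two new bonds, the forecaster expected C1-C2 to be the shorter of the pair and C9-C3 the longer. It reasoned that both should still be long, since heat would be given off and the transition state should not come late. With the ring pictured as partly built and the charges partly quenched, the forecaster judged that the transition state would be central.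

Now to the optimised saddle point, which has the endo shape, with the amide carbonyl group s-cis to the reacting C2-C3 double bond. On the course of the reaction, the path runs in one stage. Where does the bond at the cyano-bearing carbon stand? The geometry has C9-C3 measuring 2.32 Å at the transition state. The forecast of 2.35 Å for C9-C3 is 0.03 Å longer than the calculated value and counts as a hit. And the bond at the methylene end of partner A? You find C1-C2 measuring 2.44 Å. For this distance, the forecast of 2.25 Å for C1-C2 is 0.19 Å shorter than the calculated value. The guess that C1-C2 would be the shorter of the pair does not hold.

How high is the climb? A word on conventions before any energy: the level is ωB97M-V/def2-TZVP//B3LYP-D3(BJ)/def2-SVP in the gas phase and the energies are given in enthalpy, unless something else is named; a barrier is counted from the complex of the two partners. The calculation finds a barrier of 3.8 kcal/mol in enthalpy above the complex of the two partners at ωB97M-V/def2-TZVP//B3LYP-D3(BJ)/def2-SVP in the gas phase. On that height, the blind forecast of 9.0 kcal/mol for the barrier in enthalpy above the complex of the two partners at ωB97M-V/def2-TZVP//B3LYP-D3(BJ)/def2-SVP in the gas phase lies 5.2 kcal/mol over the calculated value.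

How far have the new bonds come at the top? You need to know what is being counted: the charges are IAO charges and the bond orders are of Wiberg's kind, in the IAO basis, at B3LYP-D3(BJ)/def2-SVP. By that count, the two forming bonds have made 26% of their change in bond order on average at the transition state. As to the place of the saddle point along the path, the blind forecast that the transition state would be central does not hold: this is an early transition state.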